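A forecaster looking at this case had the structures, the bonds that change, the level of theory and the medium, and it had no number from the calculation. The step as drawn is `O=C1CC[N+:1](=[CH2:2])[N-:3]1.c1ccc([C:5]#[CH:6])nc1>>O=C1CC[N:1]2[CH2:2][CH:6]=[C:5](c3ccccn3)[N:3]12`. The step drawn here, read from left to right, is a 1,3-dipolar cycloaddition of an azomethine imine to an alkyne. Partner A is `[CH2:2]=[N+:1]1CCC(=O)[N-:3]1`, which bears N1, C2 and N3, and partner B is `[CH:6]#[C:5]c1ccccn1`, which bears C5 and C6.

Partner A is built on a five-membered ring. In the drawing, N1 bears the formal positive charge and a double bond to the exocyclic methylene carbon C2, while N3 bears the formal negative charge and is joined to the carbonyl carbon of the ring. In partner B, C5 carries the pyridine ring and C6 is the terminal carbon of the triple bond. Two bonds form, C2-C6 and N3-C5. C2-N1 drops to a single bond, and C6-C5 drops to a double bond. The product has two five-membered rings that share a bond.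

The forecaster pictured C2 as the electron-poor end of the dipole and N3 as the electron-rich end. It reasoned that the electron-withdrawing pyridyl ring would polarise the alkyne, but it mistook C6 for the nucleophilic end and C5 for the electrophilic one, when such a ring in fact makes the far carbon, C6, the electrophilic end. From that mistaken premise the forecaster concluded that the polarities of the partners were aligned, and it reasoned that this alignment would ease the barrier. The forecaster expected the carbon-carbon interaction to be the dominant one. It expected C2-C6 to be markedly more advanced than N3-C5 because C6 was the unsubstituted terminus, and it reasoned that the lone pair of N3 was partly tied up by the carbonyl. The forecaster expected an early transition state because both forming bonds should still be long relative to their final lengths, and it reasoned that a strongly exothermic step would sit well with that position.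

What does the saddle point look like in the calculation? The optimised structure has a C2-C6 distance of 2.07 Å at the transition state. The forecast of 2.20 Å for C2-C6 is 0.13 Å longer than the calculated value and counts as a hit. The other forming bond stands at an N3-C5 distance of 2.58 Å. The forecast of 2.50 Å for N3-C5 is 0.08 Å shorter than the calculated value and counts as a hit. For comparison, the product end of the path has a C2-C6 distance of 1.51 Å at the product end of the path and an N3-C5 distance of 1.39 Å.

How far have the bonds come by the saddle point? The charges are IAO charges and the bond orders are of Wiberg's kind, in the IAO basis, at B3LYP-D3(BJ)/def2-SVP. The two forming bonds stand at a bond order of 0.40 for C2-C6 at the transition state and a bond order of 0.16 for N3-C5. The drawn multiple bonds of the two partners stand at a bond order of 1.36 for C2-N1 and a bond order of 2.46 for C6-C5. Expressed as progress, C2-C6 has covered 39% of the way to its product bond order, and N3-C5 has covered 14% of the way to its product bond order. The two forming bonds have made 27% of their change in bond order on average. The blind forecast that the transition state would be early holds: the transition state is early. The same structure carries a synchronicity of 0.53 at the transition state, and along the path the bonds change in one stage.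

The energies come next. Unless something else is named, barriers are counted from the separated molecules and given in electronic energy, in the gas phase, at B3LYP-D3(BJ)/def2-TZVP//B3LYP-D3(BJ)/def2-SVP. Over the whole step the calculation has a reaction energy that comes to -52.9 kcal/mol in electronic energy between the separate, relaxed molecules of the two sides at B3LYP-D3(BJ)/def2-TZVP//B3LYP-D3(BJ)/def2-SVP in the gas phase. The cost of reshaping the partners for the saddle point is split between them: the electronic distortion energy of partner A at B3LYP-D3(BJ)/def2-SVP in the gas phase, 11.1 kcal/mol, is larger than that of partner B, 8.4 kcal/mol. Set against that cost stands an electronic interaction energy of -18.5 kcal/mol between the two distorted partners at the transition state at B3LYP-D3(BJ)/def2-SVP in the gas phase. On the frontier orbitals of the separate partners, the gap from the HOMO of partner A to the LUMO of partner B at B3LYP-D3(BJ)/def2-SVP, 4.8 eV, is smaller than the gap from the HOMO of partner B to the LUMO of partner A at B3LYP-D3(BJ)/def2-SVP, 5.2 eV.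

The barrier itself remains. With the saddle point and the minima on both sides kept as optimised at B3LYP-D3(BJ)/def2-SVP, the barrier in electronic energy above the separated molecules in the gas phase comes to 7.8 kcal/mol at ωB97M-V/def2-TZVP, 4.5 kcal/mol at ωB97X-D/def2-SVP and 5.7 kcal/mol at B3LYP-D3(BJ)/def2-TZVP. The blind forecast of 13.0 kcal/mol for the barrier in electronic energy above the separated molecules at B3LYP-D3(BJ)/def2-TZVP//B3LYP-D3(BJ)/def2-SVP in the gas phase lies 7.3 kcal/mol over the calculated value.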